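Take the drawing and trust nothing beyond it for now. In `C/[N:2]=[C:1](\C)[O:9][c:4]1ccc(C(F)F)cc1` a methyl group sits on N2 and another on C1, O9 links C1 to the ring carbon C4, and a difluoromethyl group stands para to C4 on the ring. The step as drawn is `C/[N:2]=[C:1](\C)[O:9][c:4]1ccc(C(F)F)cc1>>C[N:2]([C:1](C)=[O:9])[c:4]1ccc(C(F)F)cc1`. One bond forms, C4-N2, and one breaks, C4-O9, so the ring moves from oxygen to nitrogen. O9-C1 rises to a double bond and C1-N2 drops to a single bond, which leaves N2 in `C[C:1](=[O:9])[N:2](C)[c:4]1ccc(C(F)F)cc1` carrying the methyl group, the ring and C1. The step drawn here, read from left to right, is a Chapman rearrangement.

What should happen, judged from these structures alone? The forecaster pictured N2 attacking C4 from its seat on C1. The forecaster reasoned that the difluoromethyl group should ease that attack, and that the loss of conjugation at C4 should hinder it. It judged that turning a strong aryl-oxygen bond into a carbon-nitrogen bond would add to the cost. From an attack at C4 one would expect C4-N2 to change before C4-O9. The forecaster argued that the transition state should be central. The forecaster inferred that this sequence would give a path in two stages, with attack on the way up and cleavage on the way down.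

Before any energy is trusted, its terms need stating: energies are given in electronic energy at B3LYP-D3(BJ)/def2-SVP in the gas phase, unless something else is named, and a barrier is counted from the minimum at the reactant end of the path. Likewise, bond orders are Wiberg bond orders in the IAO basis and charges are IAO charges.

How far from C4 do N2 and O9 stand near the opening of the stretch? At 4% of the stretch of the path in which the bonds change the electronic energy at B3LYP-D3(BJ)/def2-SVP in the gas phase is 18.3 kcal/mol above the minimum at the reactant end of the path, with C4-N2 at 2.22 Å (bond order 0.07), C4-O9 at 1.42 Å (0.93).

And where does the saddle point between the two ends sit? The transition state lies at 42% of the stretch of the path in which the bonds change. The blind forecast that the transition state would be central holds: the two forming and breaking bonds have made 45% of their change in bond order at the transition state, on average: by that measure (under 40% early, over 60% late) it is central; where it lies on the way, in per cent of the stretch, is another measure.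

How high does that saddle stand? The calculation gives a 38.6 kcal/mol barrier in electronic energy above the minimum at the reactant end of the path at ωB97M-V/def2-TZVP//B3LYP-D3(BJ)/def2-SVP in the gas phase. Beside it stands a 38.7 kcal/mol barrier in electronic energy above the minimum at the reactant end of the path at B3LYP-D3(BJ)/def2-SVP in the gas phase. The blind forecast of 38.0 kcal/mol for the barrier in electronic energy above the minimum at the reactant end of the path at B3LYP-D3(BJ)/def2-SVP in the gas phase came out 0.7 kcal/mol too low, which counts as a hit.

Do C4-N2 and C4-O9 change at one pace, or one after the other? C4-N2 reaches half of its change at 42% of the stretch of the path in which the bonds change; C4-O9 reaches half of its change at 49% of that stretch. The blind forecast that C4-N2 would change before C4-O9 along the path has the numbers leaning in its favour: they put C4-N2 ahead, though not by enough on every measure for a firm call.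

As for the form of the whole path, the forecast that the path would run in two stages does not hold: the path runs in one stage.

Further on, what is left of C4-O9, and what has become of C4-N2? At 98% of the stretch of the path in which the bonds change the electronic energy at B3LYP-D3(BJ)/def2-SVP in the gas phase is 3.7 kcal/mol below the minimum at the reactant end of the path, with C4-N2 at 1.46 Å (bond order 0.96), C4-O9 at 2.32 Å (0.03).

The point at 98% of that stretch is not the path's end: its energy stands 15.1 kcal/mol above the minimum at the product end of the path. The full step comes to a -18.8 kcal/mol reaction energy in electronic energy between the minima at the two ends of the path at B3LYP-D3(BJ)/def2-SVP in the gas phase.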